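`CC[C@@:8]1(c2cc(F)cc(F)c2)[CH2:3][C:5](=O)[O:2]1>>CC[C:8](c1cc(F)cc(F)c1)=[CH2:3].O=[C:5]=[O:2]`

`CC[C@:8]1(C2CCC2)[CH2:3][C:5](=O)[O:2]1>>CC[C:8](C1CCC1)=[CH2:3].O=[C:5]=[O:2]`

Each of the two reactions drawn here, read from left to right, is a loss of carbon dioxide from a beta-lactone ([2+2] cycloreversion to an alkene).

The single change between the two structures is the group on C8: a 3,5-difluorophenyl ring in the 3,5-difluorophenyl member, a cyclobutyl ring in the cyclobutyl member. Each starting material is a beta-lactone, a four-membered ring of three carbons and one oxygen, with a carbonyl oxygen on one of the ring carbons. Going round the ring from C8, the next atom is the methylene carbon C3, then the carbonyl carbon C5, then the ring oxygen O2, which closes back onto C8. Besides the changed group, C8 carries an ethyl group in both members.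

The bond changes are the same in both reactions. C3-C5 breaks and C8-O2 breaks, which opens the ring in two places. C3-C8 rises to a double bond, and O2-C5 rises to a double bond as well. The changed group therefore sits directly on a reacting atom: C8 is the atom that loses its bond to O2.

Two products come away. One is an alkene with a methylene end at C3, and C8 keeps both the ethyl group and the changed group. The other is carbon dioxide, built from C5, O2 and the carbonyl oxygen, and it is the same molecule from both reactions.

Both members' barriers are counted from the reactant at its lowest located minimum; no lower barrier is named where the two lie within 1.0 kcal/mol; the level B3LYP-D3(BJ)/def2-SVP and the gas phase apply to every barrier here; both kinds of energy are computed on one set of geometries, optimised at B3LYP-D3(BJ)/def2-SVP, with the harmonic frequencies from there; 298.15 K and 1 atm, ideal gas, are the conditions of the free energies.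

In electronic energy the calculation gives 34.0 kcal/mol for the 3,5-difluorophenyl member and 31.9 kcal/mol for the cyclobutyl member, a gap of 2.1 kcal/mol with the cyclobutyl member as the lower.

In free energy one finds a barrier of 30.6 kcal/mol for the 3,5-difluorophenyl member and of 28.6 kcal/mol for the cyclobutyl member; between the two lies a gap of 2.0 kcal/mol, the cyclobutyl member being the lower.

Between electronic energy and free energy the two barriers move by -3.4 kcal/mol (the 3,5-difluorophenyl member) and -3.3 kcal/mol (the cyclobutyl member); the gap, the cyclobutyl member's barrier less the 3,5-difluorophenyl member's, goes from -2.1 kcal/mol to -2.0 kcal/mol: a move of 0.1 kcal/mol.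

For the 196 pairs counted in this class, which 106 reactions make up, 3.1 kcal/mol is the median size of a barrier's move and 0.3 kcal/mol that of a gap's; eight of ten gaps move by 0.7 kcal/mol or less; where the gap is called in electronic energy, in 151 pairs, the order holds in free energy in 142, turns in none and is too close to call in 9; this pair is among those counted.

Turning to a further pair of the class, take the gap in electronic energy as the estimate of the gap in free energy, usually to within 0.7 kcal/mol; a barrier by itself moves by 3.1 kcal/mol in the median, at least twice as far as a gap (0.3 kcal/mol); these numbers leave aside how near the harmonic treatment comes to the truth.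

Worked on this pair: a move of 0.1 kcal/mol, within the allowance of 0.7 kcal/mol; the pair's order holds: the cyclobutyl member has the lower barrier in electronic energy and in free energy.

How often such an estimate holds was counted on some computed cases of the class; for further cases it may hold less often.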